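The groups around the reacting atoms can be read straight off the drawing: `[H]/N=[C:9](/C/[C:8](N)=[C:4](/C)N)[NH2:6]>>[H]/N=[C:9]1/C[C@:8]1(N)[C:4](C)(N)[NH2:6]`. This step is classed by the bonds that change in it: a carbon-carbon bond forms, a carbon-nitrogen bond forms, a carbon-nitrogen bond breaks and a carbon-carbon double bond becomes a single bond; the other members are steps that start from one molecule, taken from two public data sets and computed anew, that share this pattern. Membership goes by the changing bonds and by which of them share an atom, not by what else the molecule bears; the largest member has 10 non-hydrogen atoms.

The reactant is one uncharged open chain with no ring. C9 carries a doubly bonded nitrogen with its hydrogen, the amino nitrogen N6 and a methylene group. That methylene group links C9 to C8. C8 carries an amino group and is double-bonded to C4, and C4 carries a methyl group and a second amino group. Along the chain, C8 and C9 stand one methylene group apart, and N6 reaches C4 through three carbons.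

In this step the new bond C8-C9 forms and closes a ring. The new bond C4-N6 forms and C9-N6 breaks, which hands the amino group N6 from C9 over to C4. C8-C4 drops to a single bond. The product holds a ring of three carbons: C8, C9 and the methylene carbon. In it C9 bears the doubly bonded nitrogen and two ring bonds, C8 bears its amino group and, outside the ring, C4, and C4 bears the methyl group and two amino groups, one of them N6. C8 is the one stereocentre drawn in the product.

The geometries come from B3LYP-D3(BJ)/def2-SVP; the barriers, electronic energies in the gas phase, count from the minimum at the reactant end of the path. Between B3LYP/def2-SVP and B3LYP-D3(BJ)/def2-SVP this step's barrier moves by -1.2 kcal/mol: from 79.3 kcal/mol to 78.1 kcal/mol. Among the 182 steps of its class computed alike the median move is -0.7 kcal/mol; between -1.8 kcal/mol and +0.2 kcal/mol lie eight of ten: this step lies inside that span. Here the allowance outweighs the class's median move, -0.7 kcal/mol; for a next step computed alike expect the barrier at B3LYP-D3(BJ)/def2-SVP within 1.1 kcal/mol of its barrier at B3LYP/def2-SVP plus the class's median: eight of ten or more of the counted steps lay inside. Left as it stands, this step's 79.3 kcal/mol at B3LYP/def2-SVP lies 1.2 kcal/mol from its barrier at B3LYP-D3(BJ)/def2-SVP; adding the median gives 78.6 kcal/mol and leaves 0.5 kcal/mol: within the allowance. This step is itself among the 182 steps counted.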